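In `CC(=O)c1ccc([C:4](=[O:7])[CH:8]=[C:10]=[O:5])cc1.CO[C:6]#[CH:9]>>CO[c:6]1[o:7][c:4](-c2ccc(C(C)=O)cc2)[cH:8][c:10](=[O:5])[cH:9]1`, the bonds to make are O7-C6 and C10-C9, and no bond has to be broken outright. As drawn, from left to right, this step is a [4+2] cycloaddition of an alpha-oxoketene with an alkyne to a 4H-pyran-4-one. Take the two molecules in turn. The first molecule is a benzene ring with two groups opposite each other: an acetyl group on one side and, on the other, the three-carbon chain that reacts. C4 is a ketone carbon: it holds the benzene ring, a double bond to O7 and a single bond to C8. C8 carries one hydrogen and a double bond to C10. C10 is the ketene carbon, with double bonds to C8 and to O5 and nothing else on it. So O7, C4, C8 and C10 make an open chain of four atoms, with O7 at one end and C10 at the other. The second molecule is methoxyacetylene, a two-carbon alkyne. C6 carries the methoxy group through its oxygen, and C9 carries one hydrogen. The two ends of the chain meet the two alkyne carbons: O7-C6 forms at the carbon with the methoxy group, and C10-C9 forms at the carbon with the hydrogen. Inside the chain the bonds shift. O7-C4 drops to a single bond. C4-C8 rises to a double bond. C8-C10 drops to a single bond. C6-C9, a triple bond in the alkyne, is drawn as a double bond in the product. The acetyl group and the benzene ring take no part in any bond change as drawn. What is new in `CO[c:6]1[cH:9][c:10](=[O:5])[cH:8][c:4](-c2ccc(C(C)=O)cc2)[o:7]1` is a six-membered ring of O7, C6, C9, C10, C8 and C4, with O7 as the ring oxygen between C4 and C6. C4 now bears the benzene ring, C6 the methoxy group, C10 the carbonyl oxygen O5, and C8 and C9 a hydrogen each. Counted from the separated molecules; in this class two molecules meet at the saddle point; all at B3LYP-D3(BJ)/def2-SVP, geometries and harmonic frequencies too, as ideal gases at 298.15 K and 1 atm each. A Gibbs free energy of activation adds to the electronic barrier the changes in zero-point energy, thermal enthalpy and, times minus the temperature, entropy. The barrier goes from 2.6 kcal/mol in electronic energy to 15.9 kcal/mol in free energy: by +13.3 kcal/mol. Two molecules become one unit at the saddle point, so free motion turns into vibration: the entropy term alone comes to +12.8 kcal/mol. Four in five of 239 counted reactions of the class show a correction from +11.4 kcal/mol to +13.9 kcal/mol, median +12.7 kcal/mol; here it lies inside that range. For a further reaction of the class: its electronic barrier plus 12.7 kcal/mol, margin 1.3 kcal/mol: enough in at least four of five counted reactions. This reaction's own sum, 15.3 kcal/mol, misses the computed 15.9 kcal/mol by 0.6 kcal/mol: inside the margin.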